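`Clc1ccc(-c2cccc([C:5]3=[CH:1][C:10](=[O:2])[C:3](=[O:7])[O:4]3)c2)cc1`

Let us begin with what stands on the board. The reactant holds a five-membered ring with two adjacent carbonyl groups. C3 carries O7 and is bonded to the ring oxygen O4 and to C10. C10 carries O2 and is bonded to C1, which bears the one ring hydrogen. C5 is joined to O4, is double-bonded to C1, and carries an aromatic ring with a chlorophenyl group on it.

We write the step out in full: `Clc1ccc(-c2cccc([C:5]3=[CH:1][C:10](=[O:2])[C:3](=[O:7])[O:4]3)c2)cc1>>Clc1ccc(-c2cccc([C:5]([CH:1]=[C:10]=[O:2])=[O:4])c2)cc1.[C-:3]#[O+:7]`.

As drawn, from left to right, this step is a loss of carbon monoxide from a furan-2,3-dione to an alpha-oxoketene.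

Two bonds break, O4-C3 and C3-C10, and C3 leaves with O7 as carbon monoxide. O4 stays on C5, where O4-C5 rises to a double bond. C1-C5 drops to a single bond, C10-C1 rises to a double bond, and C3-O7 rises to a triple bond.

What should come of this? The forecaster reasoned that C3-C10 was the weakest bond in the ring because it joined two electron-poor carbonyl carbons. The forecaster expected O4-C3 to resist stretching for longer as an ester-type bond. The forecaster pictured O4-C3 giving way once C3-C10 had largely broken. The forecaster concluded that the path would run in two stages through one transition state. The forecaster expected that transition state to be central because bond-breaking would dominate. For the barrier the forecaster guessed a figure from the electron-poor ring and the well-stabilised product.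

Let us fix our terms. Barriers are counted from the minimum at the reactant end of the path; unless something else is named they are given in electronic energy, in the gas phase, at B3LYP-D3(BJ)/def2-SVP. By bond order is meant the Wiberg bond order in the IAO basis.

We put a finger on O4-C3 and C3-C10: at 27% of the stretch of the path in which the bonds change the electronic energy at B3LYP-D3(BJ)/def2-SVP in the gas phase is 22.5 kcal/mol above the minimum at the reactant end of the path, with O4-C3 at 1.83 Å (bond order 0.49), C3-C10 at 1.80 Å (0.66).

Where does the transition state lie? The transition state comes at 49% of the stretch of the path in which the bonds change. The blind forecast that the transition state would be central does not hold: judged by how far the bond changes have come, the transition state is late.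

How high is the saddle point? The calculation finds a 28.4 kcal/mol barrier in electronic energy above the minimum at the reactant end of the path at B3LYP-D3(BJ)/def2-SVP in the gas phase. Beside that figure stands a 28.2 kcal/mol barrier in electronic energy above the minimum at the reactant end of the path at ωB97M-V/def2-TZVP//B3LYP-D3(BJ)/def2-SVP in the gas phase. The blind forecast of 30.0 kcal/mol for the barrier in electronic energy above the minimum at the reactant end of the path at B3LYP-D3(BJ)/def2-SVP in the gas phase was 1.6 kcal/mol too high, which counts as a hit.

Which of O4-C3 and C3-C10 moves first along the path? The blind forecast that C3-C10 would change before O4-C3 along the path does not hold: along the path C3-C10 lags behind O4-C3. In the computed path, O4-C3 is half changed at 26% of the stretch of the path in which the bonds change, and C3-C10 is half changed at 43% of that stretch. As for the shape of the path, the blind forecast that the path would run in two stages does not hold: along the path the bonds change in one stage.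

Next we watch C3, with O4-C3 and C3-C10 beyond the saddle point: at 73% of the stretch of the path in which the bonds change the electronic energy at B3LYP-D3(BJ)/def2-SVP in the gas phase is 26.2 kcal/mol above the minimum at the reactant end of the path, with O4-C3 at 2.29 Å (bond order 0.13), C3-C10 at 2.40 Å (0.13).

The point at 73% of that stretch is not the path's end: its energy stands 7.0 kcal/mol above the minimum at the product end of the path. The step carries a 19.2 kcal/mol reaction energy in electronic energy between the minima at the two ends of the path at B3LYP-D3(BJ)/def2-SVP in the gas phase.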